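At first sight of the structures, the forecaster reasoned that the carbonyl oxygen was already bound to boron, and that the carbonyl carbon should therefore be strongly electrophilic. The step as drawn is `C[C@H](Br)[CH:5]=[O+:9][BH3-:6]>>C[C@H](Br)[CH2:5][O:9][BH2:6]`. As drawn, from left to right, this step is a hydride shift from boron to carbon in the Lewis adduct of a borane and a carbonyl compound. In the reactant on the left, O9 carries a formal positive charge and B6 a formal negative charge, and boron bears three hydrogens, H6 among them. C5 is doubly bonded to O9, bears one hydrogen and is joined to a carbon that bears a bromine and a methyl group. That neighbouring carbon also carries a hydrogen of its own and takes no part in the bonds that change. On the right, the former H6 stands on C5, boron keeps two hydrogens, and both formal charges are gone. The product has a neutral three-coordinate boron bound to two hydrogens and to O9, and O9 is joined by single bonds to boron and to C5. The H6-C5 bond forms, the B6-H6 bond breaks, and C5-O9 drops to a single bond.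

The forecaster expected the bromine on the neighbouring carbon to make C5 an even better acceptor of the hydride, since that atom should be more electron-poor still. The methyl group on the same carbon was thought to be a mild donor that should matter little. Although the reactant is acyclic, with B6 and C5 linked only through O9, the forecaster mistakenly reasoned that hydride donor and acceptor were held close within a small ring already present in it. The hydride would then need only a short swing, and there would be no entropic penalty to pay. The forecaster argued that a weak dative contact between boron and oxygen and a polarized carbonyl would be traded for a proper carbon-hydrogen bond and a strong covalent boron-oxygen bond. That trade should make the step strongly downhill, and the forecaster inferred an easy step. The forecaster expected a transition state resembling the reactant, in which the boron-hydrogen bond would be stretched only modestly from its normal length. The new carbon-hydrogen bond should still be long at that point, well beyond its final value. The forecaster concluded with one figure for the barrier and one for each of the two distances, and it judged the transition state to be early.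

Three questions stand open at this point: how high the barrier is, how long the two changing bonds are at the transition state, and how far those bonds have come there. The height comes first. For what follows, energies are given in electronic energy at M06-2X/def2-TZVP//B3LYP-D3(BJ)/def2-SVP in the gas phase, unless something else is named, and a barrier is counted from the minimum at the reactant end of the path. Along this step the calculation finds a 12.8 kcal/mol barrier in electronic energy above the minimum at the reactant end of the path at M06-2X/def2-TZVP//B3LYP-D3(BJ)/def2-SVP in the gas phase. The blind forecast of 9.0 kcal/mol for the barrier in electronic energy above the minimum at the reactant end of the path at M06-2X/def2-TZVP//B3LYP-D3(BJ)/def2-SVP in the gas phase came out 3.8 kcal/mol too low. For the whole step, the computed balance is a -42.8 kcal/mol reaction energy in electronic energy between the minima at the two ends of the path at M06-2X/def2-TZVP//B3LYP-D3(BJ)/def2-SVP in the gas phase.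

The lengths are next, beginning at boron, where the hydrogen starts. On the boron side, the optimised structures give a B6-H6 distance of 1.22 Å at the reactant end of the path and a B6-H6 distance of 1.24 Å at the transition state. The forecast of 1.36 Å for B6-H6 came out 0.12 Å too long. On the carbon side, the computed structures give an H6-C5 distance of 1.11 Å at the product end of the path and an H6-C5 distance of 2.11 Å at the transition state. The forecast of 1.45 Å for H6-C5 came out 0.66 Å too short.

Then comes the electronic side of the step. Here, by bond order is meant the Wiberg bond order in the IAO basis, by charge the IAO charge, at B3LYP-D3(BJ)/def2-SVP. The charges on boron appear as B6 with a charge of -0.25 e at the reactant end of the path and B6 with a charge of -0.19 e at the transition state. The migrating hydrogen appears as H6 with a charge of -0.02 e at the reactant end of the path and H6 with a charge of -0.02 e at the transition state.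

The remaining question is how far the bonds have come. The two bonds to the migrating hydrogen show an H6-C5 bond order of 0.05 and a B6-H6 bond order of 0.89. The two bonds to oxygen show a C5-O9 bond order of 1.55 and a B6-O9 bond order of 0.51. On the scale of change, H6-C5 stands at 3% of its change in bond order, and B6-H6 stands at 8% of its change in bond order. On average the two forming and breaking bonds stand at 5% of their change in bond order. At the transition state, B6-H6 and H6-C5 are about equally far along. On the look of the transition state, the blind forecast that the transition state would be early holds: the saddle point is early.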